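Which bonds are made and broken, and between which labelled atoms, in the step `C/[N+:8]([CH2-:9])=[CH:3]\C#N.CO[CH:7]=[CH2:6]>>CO[C@H:7]1[CH2:9][N:8](C)[C@@H:3](C#N)[CH2:6]1`?

As drawn, from left to right, this step is a 1,3-dipolar cycloaddition of an azomethine ylide to an alkene.

The bonds to be made are C3-C6 and C9-C7. C6-C7 drops to a single bond, and the double bond that joins N8 to C3 in the drawing is a single bond in the product. One molecule, `[CH2-:9]/[N+:8](C)=[CH:3]/C#N`, is the azomethine ylide. Its N8 carries a methyl group and a formal positive charge and is bonded to both C9 and C3. C9 is a methylene end with a formal negative charge, and C3 bears one hydrogen and the cyano group. The other molecule, `[CH2:6]=[CH:7]OC`, is methyl vinyl ether: C7 bears one hydrogen and the methoxy group, and C6 is a methylene end. The product, `CO[C@@H:7]1[CH2:6][C@H:3](C#N)[N:8](C)[CH2:9]1`, is a neutral five-membered ring of N8, C9, C7, C6 and C3, in which C7 and C3 are stereocentres, drawn with their configurations, carrying the methoxy group and the cyano group respectively.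

The two barriers told here count from the separated molecules; in this class two molecules meet at the saddle point; all at B3LYP-D3(BJ)/def2-SVP in the gas phase, the geometries and harmonic frequencies too. No vibration is ever at rest; what all of them keep at absolute zero is the zero-point energy, and its change enters the barrier. For this step the calculation gives 4.6 kcal/mol in electronic energy and 5.6 kcal/mol with zero-point energy: its correction is +1.0 kcal/mol. 62 of this class's steps give a median correction of +1.6 kcal/mol; their middle four fifths span +1.2 kcal/mol to +1.8 kcal/mol; the step told here lies under that range. Adding 1.6 kcal/mol to the electronic barrier of each of these steps gave the one with zero-point energy to within 0.4 kcal/mol in at least four cases in five: the margin to keep. Here: 4.6 kcal/mol plus 1.6 kcal/mol makes 6.2 kcal/mol, against 5.6 kcal/mol computed: 0.6 kcal/mol apart, outside the margin.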